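`CC(=O)[N-:3][N+:1](C)=[CH2:7].C/[CH:9]=[CH:2]/[N+](=O)[O-]>>CC(=O)[N:3]1[N:1](C)[CH2:7][C@H:9](C)[C@H:2]1[N+](=O)[O-]`

`CC(=O)[N-:3][N+:1](C)=[CH2:7].CS(=O)(=O)/[CH:2]=[CH:9]/C>>CC(=O)[N:3]1[N:1](C)[CH2:7][C@H:9](C)[C@H:2]1S(C)(=O)=O`

One class holds both reactions shown: taken from left to right as drawn, either one is a 1,3-dipolar cycloaddition of an azomethine imine to an alkene.

The nitro member and the methylsulfonyl member share one azomethine imine on the left-hand side. In it N1 carries a methyl group and a positive formal charge and is double-bonded to the methylene carbon C7, while N3, bonded to N1, carries an acetyl group and a negative formal charge. The second molecule on that side is an alkene with the double bond C9-C2, and C9 bears a methyl group. The right-hand side of each member is one molecule with a five-membered ring. Its ring atoms are N3, N1, C7, C9 and C2. The right-hand side has two bonds that the left-hand side lacks, C7-C9 and N3-C2. C7-N1 drops to a single bond, C9-C2 drops to a single bond, and the formal charges on N1 and N3 are gone. The one group that is changed stands on C2: the nitro member has a nitro group there, the methylsulfonyl member a methylsulfonyl group. C2 is itself an atom whose bonds change: on the left-hand side it belongs to the double bond, and on the right-hand side it is a ring carbon bonded to N3 and C9.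

Lower means more negative or less positive, and a lower member is named only where the two differ by more than 1.0 kcal/mol; the reaction energies compared come from the single level B3LYP-D3(BJ)/def2-SVP, for the gas phase; structures are not part of the comparison: reactants and products are those of B3LYP-D3(BJ)/def2-SVP, and so are the harmonic frequencies; a reaction energy is, for both members, the difference between the separate, relaxed molecules of the two sides, left-hand side subtracted from right-hand side; the conditions behind a free energy are an ideal gas at 1 atm for each molecule, and 298.15 K; where two molecules become one, the free motion of two is traded for vibration in one, and the entropy so lost puts the reaction energy in free energy above the electronic one.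

For the reaction energy in electronic energy the calculation returns -45.5 kcal/mol for the nitro member and -56.8 kcal/mol for the methylsulfonyl member; the methylsulfonyl member's reaction energy is the lower of the two, by 11.3 kcal/mol.

The nitro member's reaction energy in free energy amounts to -26.5 kcal/mol, the methylsulfonyl member's to -37.4 kcal/mol: the methylsulfonyl member is lower in reaction energy by 10.9 kcal/mol.

Subtracting the nitro member's reaction energy from the methylsulfonyl member's gives the energy of a formal exchange: the methylsulfonyl member's reaction forwards, the nitro member's backwards.

As the kind of energy changes, the nitro member's reaction energy shifts by +19.0 kcal/mol, the methylsulfonyl member's by +19.4 kcal/mol; the difference was -11.3 kcal/mol and becomes -10.9 kcal/mol: a change of 0.4 kcal/mol.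

From 146 reactions of this class 113 pairs were formed and counted: signs aside, the median is 18.5 kcal/mol for a reaction energy's shift and 0.6 kcal/mol for a difference's change, and 1.0 kcal/mol bounds the change in eight pairs out of ten; a lower member is named in electronic energy in 82 pairs; in free energy that member stays lower in 72, gives way in none, and the call is too close in 10; this pair is part of that count.

Given a further pair from this class, take the difference as it stands in electronic energy and use that value in free energy: eight pairs out of ten stay within 1.0 kcal/mol; in 72 of the 82 ranked pairs the lower member stays the same; for a single reaction energy the median shift is 18.5 kcal/mol, two times the difference's 0.6 kcal/mol or more; agreement between the two settings is counted; the accuracy of the harmonic treatment is a separate matter.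

This pair's own difference changes by 0.4 kcal/mol between the two settings, within the rule's 1.0 kcal/mol; and the methylsulfonyl member keeps the lower reaction energy from electronic energy to free energy.

How often such an estimate holds was counted on some computed cases of the class; for further cases it may hold less often.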